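Two bonds have to be made in `O=[C:2]=[C:3](Cl)Cl.CC[C:8]#[C:1]F>>CC[C:8]1=[C:1](F)[C:2](=O)[C:3]1(Cl)Cl`: C3-C8 and C2-C1. Along the way C3-C2 drops to a single bond, and C1-C8 drops to a double bond. As drawn, from left to right, this step is a [2+2] cycloaddition of a ketene with an alkyne to a cyclobutenone. Partner A is `O=[C:2]=[C:3](Cl)Cl`, which bears C2 and C3, and partner B is `CC[C:8]#[C:1]F`, which bears C1 and C8. Reading the groups off the drawing, C2 carries the oxygen and C3 carries two chlorines; on the other molecule, C1 carries the fluorine and C8 an ethyl group. The product is a four-membered ring, and the carbon-oxygen double bond stays on C2.

One word on terms: by bond order is meant the Wiberg bond order in the IAO basis, by charge the IAO charge, at B3LYP-D3(BJ)/def2-SVP. As someone who wants to make a ring like this, I have a few questions. Do the two new bonds grow at the same pace, or does one run ahead? Which partner hands over electrons? What does it cost to bend each partner into shape?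

Start with the geometry. The optimised structure of the transition state has lengths of 2.95 Å for C3-C8 and 1.92 Å for C2-C1 at the transition state. The ring at the end of the path has C3-C8 measuring 1.52 Å at the product end of the path, and C2-C1 measuring 1.49 Å. Bond orders say how far each link has got. Here, the bond order of C3-C8 at the transition state, 0.06, is smaller than that of C2-C1, 0.37. In terms of progress, C3-C8 stands at 6% of its change in bond order at the transition state, while C2-C1 stands at 36% of its change in bond order. The two forming bonds have made 21% of their change in bond order on average, and the transition state is early. Over the whole path, along the path C3-C8 lags behind C2-C1. As for its shape, the path runs in two stages through a single transition state, with no minimum between them.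

Now the electrons. Comparing the frontier orbitals, the gap from the HOMO of partner B to the LUMO of partner A at B3LYP-D3(BJ)/def2-SVP, 4.6 eV, is smaller than the gap from the HOMO of partner A to the LUMO of partner B at B3LYP-D3(BJ)/def2-SVP, 7.8 eV. On the charge count, partner B has given up 0.24 e of charge at the transition state, and partner A has taken up 0.24 e of charge at the transition state.

Next comes the price of the reaction. Energies are given in electronic energy at ωB97X-D/def2-SVP//B3LYP-D3(BJ)/def2-SVP in the gas phase and a barrier is counted from the complex of the two partners, unless something else is named. Bending each partner into shape has a cost, and the electronic distortion energy of partner B at B3LYP-D3(BJ)/def2-SVP in the gas phase, 4.6 kcal/mol, is smaller than that of partner A, 18.4 kcal/mol. Against that cost stands an electronic interaction energy of -14.8 kcal/mol between the two distorted partners at the transition state at B3LYP-D3(BJ)/def2-SVP in the gas phase.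

How high is the climb as a whole? The calculation gives a 16.7 kcal/mol barrier at ωB97X-D/def2-SVP//B3LYP-D3(BJ)/def2-SVP in the gas phase, in electronic energy, above the complex of the two partners. And where does the step end? The path closes with a reaction energy of -73.3 kcal/mol at ωB97X-D/def2-SVP//B3LYP-D3(BJ)/def2-SVP in the gas phase, in electronic energy, between the minima at the two ends of the path.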